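`CO[C:5]([O:7][C@H:2](c1ccccc1F)[CH:3]=[CH2:6])=[CH2:8]`

Start with the ring in which the bonds change: at the saddle point of this step, the reacting atoms C8, C5, O7, C2, C3 and C6 form a ring of six, and its shape is a boat. What goes in? The reactant is `[CH2:6]=[CH:3][C@H:2]([O:7][C:5](=[CH2:8])OC)c1ccccc1F`. C5 carries the methoxy group and a double bond to the methylene end C8, and O7 links C5 to C2. C2 bears the fluorophenyl group and is also bonded to C3, which has a double bond to the end carbon C6. What comes out? The product is `CO[C:5](=[O:7])[CH2:8][CH2:6]/[CH:3]=[CH:2]/c1ccccc1F`, with an ester group at C5.

Now you can read the changes off the two drawings. C8-C6 forms and O7-C2 breaks. C5-O7 rises to a double bond, and so does C2-C3. C8-C5 drops to a single bond, and C3-C6 drops to a single bond.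

Where do the structures come from? The saddle point and the minima on both sides were optimised at B3LYP-D3(BJ)/def2-SVP, and every other level you meet today is a single point on those geometries. That leaves three questions open. How high is the barrier, what does the reaction energy come to, and how far does the barrier differ from level to level?

One convention comes before any number: unless something else is named, an energy here is an electronic energy at B3LYP-D3(BJ)/def2-SVP in the gas phase, and a barrier is counted from the reactant at its lowest located minimum. For the climb from `C=C[C@H](OC(=C)OC)c1ccccc1F`, the calculation finds a barrier in electronic energy above the reactant at its lowest located minimum at B3LYP-D3(BJ)/def2-SVP in the gas phase that comes to 19.1 kcal/mol. Across the whole step to `COC(=O)CC/C=C/c1ccccc1F`, you have a reaction energy in electronic energy between the separate, relaxed molecules of the two sides at B3LYP-D3(BJ)/def2-SVP in the gas phase that comes to -38.8 kcal/mol.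

Next, keep those structures and change the level. What does the step look like there? Its climb is a barrier in electronic energy above the reactant at its lowest located minimum at M06-2X/6-31G(d)//B3LYP-D3(BJ)/def2-SVP in the gas phase that comes to 26.3 kcal/mol. For the whole step, the computed value is a reaction energy in electronic energy between the separate, relaxed molecules of the two sides at M06-2X/6-31G(d)//B3LYP-D3(BJ)/def2-SVP in the gas phase that comes to -38.1 kcal/mol. How far is that barrier from our starting value? In electronic energy in the gas phase, the change from B3LYP-D3(BJ)/def2-SVP to M06-2X/6-31G(d)//B3LYP-D3(BJ)/def2-SVP raises the barrier, counted from the reactant at its lowest located minimum, by 7.2 kcal/mol.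

One level remains, again on the same structures. What do you get for the climb? The answer is a barrier in electronic energy above the reactant at its lowest located minimum at M06-2X/6-311+G(d,p)//B3LYP-D3(BJ)/def2-SVP in the gas phase that comes to 25.8 kcal/mol. The whole step now comes out as a reaction energy in electronic energy between the separate, relaxed molecules of the two sides at M06-2X/6-311+G(d,p)//B3LYP-D3(BJ)/def2-SVP in the gas phase that comes to -37.1 kcal/mol. And the shift for this level? In electronic energy in the gas phase, the change from B3LYP-D3(BJ)/def2-SVP to M06-2X/6-311+G(d,p)//B3LYP-D3(BJ)/def2-SVP raises the barrier, counted from the reactant at its lowest located minimum, by 6.7 kcal/mol.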